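Student: In `C/[N+:3]([CH2-:2])=[CH:7]/C#N.C1[CH:5]=[CH:9]1>>C[N:3]1[CH2:2][C@H:9]2C[C@H:5]2[C@H:7]1C#N`, which bonds have to change, and how high is the barrier?

Tutor: Two bonds have to be made, C7-C5 and C2-C9, and C5-C9 and N3-C7 each drop to a single bond. Nothing is broken outright as drawn. Now take the partners one at a time. One of them, `[CH2-:2]/[N+:3](C)=[CH:7]\C#N`, is an azomethine ylide. Its N3 carries a methyl group and a formal positive charge, C2 is a methylene end with a formal negative charge, and C7 is the carbon tied to N3 by the double bond, carrying one hydrogen and the cyano group. The other partner, `[CH:9]1=[CH:5]C1`, is cyclopropene: a three-membered ring with its double bond between C5 and C9 and an unlabelled methylene as the third ring atom.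

Read C2, N3 and C7 as one unit, with nitrogen in the middle and a carbon at each end. Cyclopropene brings the two carbons C5 and C9. The ends pair off: C2 bonds to C9, and C7 bonds to C5. Count the ring that closes: N3, C2, C9, C5, C7, which makes five atoms. So the product, `C[N:3]1[CH2:2][C@H:9]2C[C@H:5]2[C@H:7]1C#N`, is a five-membered ring holding nitrogen, fused along C5-C9 to the three-membered ring of cyclopropene. Follow each atom through. C2 keeps its two hydrogens and ends up bound to N3 and C9. C7 keeps its hydrogen and its cyano group and ends up bound to N3 and C5. C5 and C9 each keep one hydrogen and end up with single bonds to three carbons. N3 keeps its methyl group, and the product as drawn carries no formal charges. Both new bonds belong to the same step, and the saddle point of this step is the exo one.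

Each number in a solvent rests on single points at the gas-phase geometries, in electronic energy at B3LYP-D3(BJ)/def2-SVP, and is set against the gas phase; the barrier is counted from the complex of the two partners; up to 0.5 kcal/mol counts as about the same. For this exo step the calculation finds a barrier of 1.3 kcal/mol in the gas phase. With the conductor-like model, acetonitrile raises the barrier by 0.8 kcal/mol; toluene raises it by 0.4 kcal/mol: the second counts as about the same as in the gas phase. With SMD, acetonitrile raises the barrier by 0.8 kcal/mol; toluene raises it by 0.5 kcal/mol: the second counts as about the same as in the gas phase. For each solvent the two continuum models, the conductor-like one and SMD, give barriers within 0.5 kcal/mol of each other. By charge is meant the IAO charge. The labelled atoms are C2, the methylene end, N3, the nitrogen, C7, the carbon with the cyano group, and C5 and C9, the two alkene carbons of cyclopropene; at them C7-C5 and C2-C9 form and C5-C9 and N3-C7 each drop to a single bond. At the transition state the labelled atoms bear about as much charge, signs aside, as at the reactant end of the path. Take 100 steps computed alike whose labelled atoms bear about as much charge, signs aside, at the transition state: acetonitrile in the conductor-like model lowers the barrier in 51 of them, leaves it about the same in 33 and raises it in 16; this step is among the 16 with the higher barrier; in SMD acetonitrile raises this step's barrier.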